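On seeing `[H]/N=[C:1](\C)[CH:8](C)[N:4](C)[OH:5]` beside `[H]/N=[C:1](\C)[N:4](C)[CH:8](C)[OH:5]`, the forecaster thought of two groups changing places across a carbon-nitrogen link that itself stays. The drawn structures show the exchange. C1, the imine carbon, is bonded to C8 in the reactant and to N4 in the product. O5, the hydroxyl oxygen, is bonded to N4 in the reactant and to C8 in the product. Two bonds form and two bonds break, and the reacting atoms C1, C8, N4 and O5 make up a ring of four atoms at the transition state.

The forecaster reasoned that a shift of this kind should be costly, because two sigma bonds would have to loosen at once inside a four-centre array. It thought that the case would be eased by a weak nitrogen-oxygen bond. It reasoned further that the imine nitrogen could feed electron density toward C1 as that carbon left C8. The forecaster argued that the lone pair on N4 should help to bind the arriving carbon. It expected the exchange of bonds to release energy, and it expected this to bring the barrier down. For the geometry, the forecaster pictured the breaking bond from C8 to C1 as stretched. It guessed that the new bond from C8 to O5 would be the longer of the two, since the oxygen would arrive at a carbon that should still be partly tied to C1. The forecaster assumed that breaking and forming would go hand in hand, so it expected a central transition state.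

The geometry of the saddle point comes next. The bond that breaks at carbon starts with C8-C1 at 1.53 Å at the reactant end of the path, and the optimised saddle point has C8-C1 at 1.96 Å at the transition state. The forecast of 2.05 Å for C8-C1 is 0.09 Å longer than the calculated value and counts as a hit. The contact between carbon and oxygen is the second distance of interest: the calculation finds C8-O5 at 2.45 Å, against C8-O5 at 1.43 Å at the product end of the path. On this distance, the blind forecast of 2.10 Å for C8-O5 at the transition state is 0.35 Å shorter than the calculated value. The remaining pair of distances completes the ring, with N4-C1 at 1.50 Å and N4-O5 at 1.42 Å. The motion across the saddle point belongs to a single imaginary frequency of 271i cm-1, and of the stretching of the four forming and breaking bonds in the imaginary mode, C8-C1 makes up 98%.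

How far has each bond come? Here by bond order is meant the Wiberg bond order in the IAO basis, by charge the IAO charge, at B3LYP-D3(BJ)/def2-SVP. For the two bonds at C1, N4-C1 has made 72% of its change in bond order at the transition state, and C8-C1 has made 56% of its change in bond order. For the two bonds at O5, N4-O5 has made 3% of its change in bond order, and C8-O5 has made 1% of its change in bond order. The guess that breaking and forming would go hand in hand does not hold at C8 or N4, where the bonds to C1 are far ahead of those to O5. Over the whole ring, on average the four forming and breaking bonds stand at 33% of their change in bond order, and the spread among the bonds is expressed by a synchronicity of 0.38 at the transition state. As to where the saddle point lies on the path, the blind forecast that the transition state would be central does not hold: the transition state is early.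

The charges locate the electron shift along the way. C8 carries -0.02 e on C8 at the reactant end of the path and -0.28 e on C8 at the transition state. N4 carries -0.06 e on N4 at the reactant end of the path and 0.21 e on N4 at the transition state.

The energies remain, and energies are given in electronic energy at ωB97M-V/def2-TZVP//B3LYP-D3(BJ)/def2-SVP in the gas phase, unless something else is named, and a barrier is counted from the minimum at the reactant end of the path. The two ends of the path are separated by a -38.5 kcal/mol reaction energy in electronic energy between the minima at the two ends of the path at ωB97M-V/def2-TZVP//B3LYP-D3(BJ)/def2-SVP in the gas phase. The climb to the four-membered saddle point is computed as a barrier in electronic energy above the minimum at the reactant end of the path at ωB97M-V/def2-TZVP//B3LYP-D3(BJ)/def2-SVP in the gas phase that comes to 67.6 kcal/mol. The blind forecast of 42.0 kcal/mol for the barrier in electronic energy above the minimum at the reactant end of the path at ωB97M-V/def2-TZVP//B3LYP-D3(BJ)/def2-SVP in the gas phase lies 25.6 kcal/mol under the calculated value.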